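As drawn, the reactant `C=[C:1]=[C:5](/[C:8](O)=C/C)[NH2:4]` is an allene. C1 is its central carbon, doubly bonded on one side to a terminal methylene end and on the other to C5. C5 carries two groups: the amino nitrogen N4 and the carbon C8. C8 in turn bears a hydroxyl group and is doubly bonded to a carbon that holds a methyl group.

What has to change to reach `C=[C:1]([C-:5]=[NH2+:4])/[C:8](O)=C/C`? In the product C8 sits on C1, so C8-C1 forms and C8-C5 breaks. The group built on C8 moves from one carbon to its neighbour. C5 keeps N4 and C1 as its only partners and is drawn with a negative formal charge, while N4 is drawn with a positive one. C5-N4 rises to a double bond. C5-C1 drops to a single bond. The methylene end stays doubly bonded to C1 on both sides of the arrow.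

What does the saddle point of such a shift look like? C8 is tied to both C1 and C5 while it passes between them, so these three labelled atoms form a three-membered ring at the transition state. N4 lies outside that ring, and with it the changing bond C5-N4.

How high is the pass, and where does the product lie? Every energy needs a convention, and it is this: barriers are counted from the minimum at the reactant end of the path; unless something else is named they are given in electronic energy, in the gas phase, at B3LYP-D3(BJ)/def2-SVP. For the shift of C8 the calculation finds a barrier of 58.5 kcal/mol in electronic energy above the minimum at the reactant end of the path at B3LYP-D3(BJ)/def2-SVP in the gas phase. The product end of the path lies at a reaction energy of 17.4 kcal/mol in electronic energy between the minima at the two ends of the path at B3LYP-D3(BJ)/def2-SVP in the gas phase.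

What does the dispersion term contribute to this barrier? Single points with the term left out yield a barrier of 58.5 kcal/mol in electronic energy above the minimum at the reactant end of the path at B3LYP/def2-SVP//B3LYP-D3(BJ)/def2-SVP in the gas phase. As for the term itself, at B3LYP-D3(BJ)/def2-SVP, in electronic energy, the D3(BJ) dispersion term moves the barrier, counted from the minimum at the reactant end of the path, by 0.0 kcal/mol, which counts as about the same. The reaction energy comes out there as a reaction energy of 18.1 kcal/mol in electronic energy between the minima at the two ends of the path at B3LYP/def2-SVP//B3LYP-D3(BJ)/def2-SVP in the gas phase.

What does the next level make of the same stationary points? Its single points give a barrier of 59.6 kcal/mol in electronic energy above the minimum at the reactant end of the path at M06-2X/def2-TZVP//B3LYP-D3(BJ)/def2-SVP in the gas phase. Set against the geometry's own level, in electronic energy in the gas phase, the change from B3LYP-D3(BJ)/def2-SVP to M06-2X/def2-TZVP//B3LYP-D3(BJ)/def2-SVP raises the barrier, counted from the minimum at the reactant end of the path, by 1.1 kcal/mol. For the two ends of the path this level has a reaction energy of 18.0 kcal/mol in electronic energy between the minima at the two ends of the path at M06-2X/def2-TZVP//B3LYP-D3(BJ)/def2-SVP in the gas phase.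

And the remaining level? Here the computed result is a barrier of 60.3 kcal/mol in electronic energy above the minimum at the reactant end of the path at ωB97M-V/def2-TZVP//B3LYP-D3(BJ)/def2-SVP in the gas phase, and the product end stands at a reaction energy of 15.6 kcal/mol in electronic energy between the minima at the two ends of the path at ωB97M-V/def2-TZVP//B3LYP-D3(BJ)/def2-SVP in the gas phase. Against the geometry's own level, in electronic energy in the gas phase, the change from B3LYP-D3(BJ)/def2-SVP to ωB97M-V/def2-TZVP//B3LYP-D3(BJ)/def2-SVP raises the barrier, counted from the minimum at the reactant end of the path, by 1.8 kcal/mol.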